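The forecaster thought at once of a simple shift of one carbon from one end of a two-atom unit to the other. The starting material is `[C-:1]#[N+:5][CH2:2]C(=O)N(C)C`, and the product is `CN(C)C(=O)[CH2:2][C:1]#[N:5]`. As drawn, the methylene carbon C2 carries the dimethylamide carbonyl on one side and the isocyanide nitrogen N5 on the other. N5 is triply bonded to the terminal carbon C1, which bears the formal negative charge, while N5 bears the formal positive one. In the product C2 is attached to C1, and the triple bond between C1 and N5 is still drawn. The bond C2-N5 breaks and the bond C2-C1 forms, and nothing else on the drawing is touched.

The forecaster pictured a bridged saddle point in which C2 would sit over the two-atom unit, partly bonded to both ends. It reasoned that such a shift should be costly, since the old bond to nitrogen would have to loosen before the new bond to carbon gave much back. The forecaster assumed that the simple alkyl case would set the baseline for the barrier. It thought that the migrating carbon would take on some positive character, and it reasoned that the neighbouring carbonyl should work against that slightly. The forecaster therefore expected a barrier somewhat over that baseline.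

For the geometry, the forecaster expected both partial bonds to be stretched beyond ordinary single-bond length. It guessed that the forming bond to carbon would be the longer of the two, since bonds between two carbons should run longer than bonds from carbon to nitrogen. The forecaster argued that two partial bonds of like extension in a bridged arrangement should make the transition state central.

Now to the computed structures, beginning with the bond that is given up. The optimised starting material has a C2-N5 distance of 1.42 Å at the reactant end of the path, and the saddle point shows a C2-N5 distance of 1.82 Å at the transition state. The forecast of 1.80 Å for C2-N5 is 0.02 Å shorter than the calculated value and counts as a hit. The other bond to ask about is C2-C1. Here the saddle point has a C2-C1 distance of 1.82 Å, and the nitrile ends with a C2-C1 distance of 1.46 Å at the product end of the path. On this distance, the blind forecast of 1.85 Å for C2-C1 at the transition state is 0.03 Å longer than the calculated value and counts as a hit.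

Lengths say only part of how much bonding is left or made, and bond orders say the rest. A word on definitions: the bond orders are of Wiberg's kind, in the IAO basis and the charges are IAO charges, at B3LYP-D3(BJ)/def2-SVP. The calculation finds a bond order of 0.51 for C2-C1 at the transition state and a bond order of 0.48 for C2-N5. Set against the bond orders at the two ends, the two forming and breaking bonds have made 50% of their change in bond order on average. As for where the saddle point lies along the way, the blind forecast that the transition state would be central holds: this is a central transition state.

What remains is the cost of getting C2 into that bridged position. For the energies, the level is ωB97M-V/def2-TZVP//B3LYP-D3(BJ)/def2-SVP in the gas phase and the energies are given in electronic energy, unless something else is named; a barrier is counted from the minimum at the reactant end of the path. The rearrangement comes with a reaction energy in electronic energy between the minima at the two ends of the path at ωB97M-V/def2-TZVP//B3LYP-D3(BJ)/def2-SVP in the gas phase that comes to -21.7 kcal/mol. The climb to the saddle point comes out as a 38.0 kcal/mol barrier in electronic energy above the minimum at the reactant end of the path at ωB97M-V/def2-TZVP//B3LYP-D3(BJ)/def2-SVP in the gas phase. Against that number, the blind forecast of 39.0 kcal/mol for the barrier in electronic energy above the minimum at the reactant end of the path at ωB97M-V/def2-TZVP//B3LYP-D3(BJ)/def2-SVP in the gas phase lies 1.0 kcal/mol over the calculated value and counts as a hit.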